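The ring of `O=[C:8]1[CH2:7][CH:6]=[C:2](Oc2ccccc2)[CH2:3][O:1]1` has six atoms: O1, C8, C7, C6, C2 and C3. C8 is the carbonyl carbon of the ring ester group and carries the exocyclic oxygen, and O1 is the ring oxygen of that group. C2 carries the phenoxy group and is joined to C6 by the ring's double bond, so the phenoxy oxygen sits directly on one end of that double bond. Two methylene groups complete the ring: C3 links C2 to O1, and C7 links C6 to C8. Each methylene carbon therefore stands between the double bond and the ester group.

The products show what has to change. C7-C8 breaks and C3-O1 breaks, so C8 leaves with both of its oxygens as `O=[C:8]=[O:1]`. O1-C8 rises to a double bond. C7-C6 rises to a double bond, C2-C3 rises to a double bond, and C6-C2 drops to a single bond. The chain C3, C2, C6, C7 stays behind as the diene `[CH2:7]=[CH:6][C:2](=[CH2:3])Oc1ccccc1`, with the phenoxy group still on C2, one of its two inner carbons. The step drawn here, read from left to right, is a retro-hetero-Diels-Alder loss of carbon dioxide from a 3,6-dihydro-2-pyranone to a diene.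

The saddle point of this step and the minima on both sides were optimised at B3LYP-D3(BJ)/def2-SVP, and every other level here is a single point on those geometries. How high is the barrier at the geometry's own level? What do three further levels give for the same saddle point? How far does each stand from the geometry's own level? The level is B3LYP-D3(BJ)/def2-SVP in the gas phase and the energies are given in electronic energy, unless something else is named; a barrier is counted from the reactant at its lowest located minimum.

The step has a barrier in electronic energy above the reactant at its lowest located minimum at B3LYP-D3(BJ)/def2-SVP in the gas phase that comes to 43.0 kcal/mol. The first single point brings a barrier in electronic energy above the reactant at its lowest located minimum at B3LYP/6-31G(d)//B3LYP-D3(BJ)/def2-SVP in the gas phase that comes to 42.1 kcal/mol. A second single point, which keeps the basis set of the optimisation, brings a barrier in electronic energy above the reactant at its lowest located minimum at B3LYP/def2-SVP//B3LYP-D3(BJ)/def2-SVP in the gas phase that comes to 43.6 kcal/mol. A third changes both functional and basis set and brings a barrier in electronic energy above the reactant at its lowest located minimum at ωB97X-D/6-311+G(d,p)//B3LYP-D3(BJ)/def2-SVP in the gas phase that comes to 46.7 kcal/mol.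

Now the two sides of the equation, the ring ester against carbon dioxide and the diene. The optimisation level returns a 0.6 kcal/mol reaction energy in electronic energy between the separate, relaxed molecules of the two sides at B3LYP-D3(BJ)/def2-SVP in the gas phase. The first single point returns a -2.2 kcal/mol reaction energy in electronic energy between the separate, relaxed molecules of the two sides at B3LYP/6-31G(d)//B3LYP-D3(BJ)/def2-SVP in the gas phase. The second returns a -3.4 kcal/mol reaction energy in electronic energy between the separate, relaxed molecules of the two sides at B3LYP/def2-SVP//B3LYP-D3(BJ)/def2-SVP in the gas phase. The third returns a -1.1 kcal/mol reaction energy in electronic energy between the separate, relaxed molecules of the two sides at ωB97X-D/6-311+G(d,p)//B3LYP-D3(BJ)/def2-SVP in the gas phase.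

That leaves the distance of each barrier from the geometry's own level. Going from B3LYP-D3(BJ)/def2-SVP to B3LYP/6-31G(d)//B3LYP-D3(BJ)/def2-SVP, in electronic energy in the gas phase, moves the barrier, counted from the reactant at its lowest located minimum, by 0.9 kcal/mol, which counts as about the same. The second single point differs from the optimisation level in the dispersion term alone. At B3LYP-D3(BJ)/def2-SVP, in electronic energy, the D3(BJ) dispersion term moves the barrier, counted from the reactant at its lowest located minimum, by 0.6 kcal/mol, which counts as about the same. The third single point comes next. Going from B3LYP-D3(BJ)/def2-SVP to ωB97X-D/6-311+G(d,p)//B3LYP-D3(BJ)/def2-SVP, in electronic energy in the gas phase, raises the barrier, counted from the reactant at its lowest located minimum, by 3.7 kcal/mol.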